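Notes on one change. Start with the drawing: `FC(F)[CH2:8][OH:3].C[C:7](C)=[N:2]c1cccc(F)c1>>FC(F)[CH:8]=[O:3].C[CH:7](C)[NH:2]c1cccc(F)c1`. The alcohol `[OH:3][CH2:8]C(F)F` has a difluoromethyl group on C8, and O3 sits on C8 as well. The imine `C[C:7](C)=[N:2]c1cccc(F)c1` has two methyl groups on C7 and a 3-fluorophenyl ring on N2. The partner in the other member is `CC[N:2]=[C:7](C)C`, with an ethyl group on N2 in place of the ring. Nothing else differs. Two bonds form, H8-C7 and H3-N2, and two break, H8-C8 and O3-H3. C8-O3 rises to a double bond and C7-N2 drops to a single bond. The varied group therefore sits directly on a reacting atom, N2, and one atom away from C7.

The forecaster reasoned that the two fluorines near C8 would make the departing hydride reluctant. It reasoned that negative charge would gather on N2 as H8 approached C7. The forecaster argued that an ethyl group would offer no delocalization and would leave that charge localized. The forecaster pictured the 3-fluorophenyl ring taking the charge into its pi system, with the meta fluorine pulling further density away. The forecaster concluded that the 3-fluorophenyl member would have the lower barrier, and it estimated how wide the gap would be.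

What follows is electronic energy at ωB97M-V/def2-TZVP on geometries from B3LYP-D3(BJ)/def2-SVP in the gas phase, with each barrier counted from the separated molecules, wherever nothing else is named. The blind forecast that the 3-fluorophenyl member would have the lower barrier does not hold: the barrier in electronic energy above the separated molecules at ωB97M-V/def2-TZVP//B3LYP-D3(BJ)/def2-SVP in the gas phase for the 3-fluorophenyl member, 29.0 kcal/mol, is higher than that for the ethyl member, 25.0 kcal/mol. On the size of the gap, the blind forecast of 3.0 kcal/mol for the gap by which the 3-fluorophenyl member would lie below the other, both barriers taken in electronic energy above the separated molecules at ωB97M-V/def2-TZVP//B3LYP-D3(BJ)/def2-SVP in the gas phase, came out 7.0 kcal/mol too large. Side by side, the barrier in electronic energy above the separated molecules at ωB97M-V/def2-TZVP//B3LYP-D3(BJ)/def2-SVP in the gas phase of the 3-fluorophenyl member lies 4.0 kcal/mol above that of the ethyl member. With the geometry method's own energies, the barrier in electronic energy above the separated molecules at B3LYP-D3(BJ)/def2-SVP in the gas phase for the ethyl member, 13.3 kcal/mol, is lower than that for the 3-fluorophenyl member, 16.5 kcal/mol.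

Now the transition states, one member at a time. For reading progress along each bond, bond orders are Wiberg bond orders in the IAO basis, at B3LYP-D3(BJ)/def2-SVP. The ethyl member shows H8-C7 at 1.53 Å and H3-N2 at 1.06 Å and H8-C8 at 1.26 Å and O3-H3 at 1.62 Å at the transition state of the ethyl member. The 3-fluorophenyl member shows H8-C7 at 1.51 Å and H3-N2 at 1.08 Å and H8-C8 at 1.26 Å and O3-H3 at 1.56 Å at the transition state of the 3-fluorophenyl member. Across the pair, the two members are about the same in the H8-C7 distance, the H3-N2 distance, the H8-C8 distance, the share of its change in bond order that H8-C7 has made, the share of its change in bond order that H3-N2 has made, the share of its change in bond order that H8-C8 has made and the share of its change in bond order that O3-H3 has made, all at the transition state.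

H3 moves between O3 and N2, and H8 moves between C8 and C7, so each hydrogen gets its own check inside each member. For the ethyl imine, O3-H3 and H3-N2 are about equally far along at the transition state of the ethyl member, and H8-C8 and H8-C7 are about equally far along at the transition state of the ethyl member. Between the two hydrogens, at the transition state of the ethyl member, H8-C7 is less advanced than H3-N2. The aryl imine gives at the transition state of the 3-fluorophenyl member, O3-H3 and H3-N2 are about equally far along, and at the transition state of the 3-fluorophenyl member, H8-C8 and H8-C7 are about equally far along. Its two hydrogens compare like this: H3-N2 is further along than H8-C7 at the transition state of the 3-fluorophenyl member. For position on the path, the transition state is central in both members.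

Where the step ends: the reaction energy in electronic energy between the separate, relaxed molecules of the two sides at ωB97M-V/def2-TZVP//B3LYP-D3(BJ)/def2-SVP in the gas phase for the 3-fluorophenyl member, 3.0 kcal/mol, is lower than that for the ethyl member, 5.0 kcal/mol.

One distance still needs a look, the bond that H3 leaves. Here O3-H3 at the transition state of the ethyl member, 1.62 Å, is longer than that bond at the transition state of the 3-fluorophenyl member, 1.56 Å. Does the O3-H3 distance at the transition state go along with the barrier here?

In this pair the lower barrier in electronic energy above the separated molecules at ωB97M-V/def2-TZVP//B3LYP-D3(BJ)/def2-SVP in the gas phase goes with the longer O3-H3 distance at the transition state.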